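Question: how high is the barrier for the ring closure of `[CH2:3]=[CH:8][C:1](=[CH2:6])Cl` with `C[N:7](C)/[CH:9]=[CH:10]/C=O` to `CN(C)[C@H]1CC=C(Cl)C[C@@H]1C=O`, and on what does the quoted value depend?

In the diene, C1 bears the chlorine and lies between the methylene end C6 and C8, which is joined to the other methylene end C3. In the second molecule, C9 bears the dimethylamino group through N7, and C10 bears the aldehyde group. C3-C9 forms and C6-C10 forms, while C8-C1 rises to a double bond and C3-C8, C1-C6 and C9-C10 drop to single bonds, so a six-membered ring with the chlorine on its double bond results.

The forecaster reasoned that the amino group pushes electrons into the C9-C10 double bond while the aldehyde group pulls them out at the other end. It reasoned that this conjugation should stabilise the alkene and should make it a poor partner for a diene that a single chlorine perturbs only mildly. The barrier was therefore expected to exceed that of a simple diene with a simple electron-poor alkene. The forecaster argued that trading two pi bonds for two sigma bonds should release much energy, but that giving up the push-pull conjugation should trim the release.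

For the energies, barriers are counted from the separated molecules; unless something else is named they are given in electronic energy, in the gas phase, at ωB97M-V/def2-TZVP//B3LYP-D3(BJ)/def2-SVP. The saddle point, which is exo and has the aldehyde carbonyl group s-cis to the reacting C9-C10 double bond, lies at a 23.4 kcal/mol barrier in electronic energy above the separated molecules at ωB97M-V/def2-TZVP//B3LYP-D3(BJ)/def2-SVP in the gas phase. Concerning this height, the blind forecast of 27.0 kcal/mol for the barrier in electronic energy above the separated molecules at ωB97M-V/def2-TZVP//B3LYP-D3(BJ)/def2-SVP in the gas phase was 3.6 kcal/mol too high. The ring closure itself has a reaction energy of -33.8 kcal/mol in electronic energy between the separate, relaxed molecules of the two sides at ωB97M-V/def2-TZVP//B3LYP-D3(BJ)/def2-SVP in the gas phase. The blind forecast of -28.0 kcal/mol for the reaction energy in electronic energy between the separate, relaxed molecules of the two sides at ωB97M-V/def2-TZVP//B3LYP-D3(BJ)/def2-SVP in the gas phase was 5.8 kcal/mol too high.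

Now the kind of energy. On the way to zero-point energy, going from electronic energy to electronic energy with zero-point energy at B3LYP-D3(BJ)/def2-SVP in the gas phase raises the barrier, counted from the separated molecules, by 1.8 kcal/mol. For the next kind, going from electronic energy to enthalpy at B3LYP-D3(BJ)/def2-SVP in the gas phase moves the barrier, counted from the separated molecules, by 0.8 kcal/mol, which counts as about the same. With the harmonic entropy included, going from electronic energy to free energy (harmonic, 1 atm) at B3LYP-D3(BJ)/def2-SVP in the gas phase raises the barrier, counted from the separated molecules, by 16.1 kcal/mol. In the treatment of low modes after Grimme, the entropy of each vibration lies between that of a harmonic oscillator and that of a free rotor, closer to the rotor the softer the vibration, while zero-point energy and enthalpy stay harmonic. With that treatment and the other standard state the calculation arrives at a 37.8 kcal/mol barrier in free energy (low modes after Grimme, 1 M) above the separated molecules at ωB97M-V/def2-TZVP//B3LYP-D3(BJ)/def2-SVP in the gas phase.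

There remains the starting point of the count. Taking the other zero, the same saddle point stands at a 29.0 kcal/mol barrier in electronic energy above the complex of the two partners at ωB97M-V/def2-TZVP//B3LYP-D3(BJ)/def2-SVP in the gas phase.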